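`COC(=O)c1ccc([C@H:3]([CH:5]=[CH2:6])[S:1][C:9]#[N:8])cc1>>COC(=O)c1ccc(/[CH:3]=[CH:5]/[CH2:6][N:8]=[C:9]=[S:1])cc1`

`C1CCC([C@@H:3]([CH:5]=[CH2:6])[S:1][C:9]#[N:8])C1>>C1CCC(/[CH:3]=[CH:5]/[CH2:6][N:8]=[C:9]=[S:1])C1`

Read from left to right, both reactions drawn here are of one class: each is a [3,3]-sigmatropic rearrangement of an allylic cyanate or thiocyanate to an isocyanate or isothiocyanate.

Both reactions share the same working part: a three-carbon allyl chain of C3, C5 and C6, with a double bond between C5 and C6 at its free end and a thiocyanate on C3. That thiocyanate is joined through S1, and S1 carries C9, which is triple-bonded to N8. C3 also bears one hydrogen. The change is the same in both reactions: N8-C6 forms and S1-C3 breaks, and the reacting atoms S1, C3, C5, C6, N8 and C9 form a ring of six atoms at the transition state. The other bonds of that ring change as drawn: C5-C6 drops to a single bond, C3-C5 rises to a double bond, C9-S1 rises to a double bond, and N8-C9 goes from a triple bond to a double bond.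

The one group that differs is the substituent on C3, the carbon at which S1-C3 breaks. It sits directly on a reacting atom. In the 4-(methoxycarbonyl)phenyl member that group is a benzene ring joined to C3 through one ring carbon, with a methyl ester on the ring carbon opposite. In the cyclopentyl member it is a saturated ring of five carbons, joined to C3 through one of them. Each product is an isothiocyanate on C6, a methylene carbon, with the group on C3 at one end of a trans double bond.

At 1.0 kcal/mol or less a gap counts as too close to call; electronic energy and the gas phase hold for every barrier here; one set of geometries, from B3LYP-D3(BJ)/def2-SVP, serves both levels; the two barriers have one kind of zero: the reactant at its lowest located minimum. At B3LYP-D3(BJ)/def2-SVP the calculation gives 12.1 kcal/mol for the 4-(methoxycarbonyl)phenyl member and 16.3 kcal/mol for the cyclopentyl member, a gap of 4.2 kcal/mol with the 4-(methoxycarbonyl)phenyl member as the lower. The 4-(methoxycarbonyl)phenyl member's barrier stands at 22.8 kcal/mol and the cyclopentyl member's at 24.8 kcal/mol at ωB97M-V/def2-TZVP; the 4-(methoxycarbonyl)phenyl member's is the lower by 2.0 kcal/mol. With the change of level the 4-(methoxycarbonyl)phenyl member's barrier moves by +10.7 kcal/mol and the cyclopentyl member's by +8.5 kcal/mol; with its sign, as the cyclopentyl member's barrier less the 4-(methoxycarbonyl)phenyl member's, the gap reads +4.2 kcal/mol and then +2.0 kcal/mol: a move of 2.2 kcal/mol. Taking the counted pairs of the class together, 206 pairs of 148 reactions, 5.0 kcal/mol is the median size of a barrier's move and 0.7 kcal/mol that of a gap's; eight of ten gaps move by 1.5 kcal/mol or less; counted over the 141 pairs whose gap is called at B3LYP-D3(BJ)/def2-SVP: the same order at ωB97M-V/def2-TZVP in 126, the other order in none, too close to call in 15; this pair is among those counted. With a further pair of the class in view, the gap at B3LYP-D3(BJ)/def2-SVP carries over to ωB97M-V/def2-TZVP as it is, within 1.5 kcal/mol in eight cases of ten; a single barrier is another matter: its median move, 5.0 kcal/mol, is at least twice the gap's, 0.7 kcal/mol; the 1.5 kcal/mol comes from the spread of the gaps' moves and holds nothing of the error of either level. Here the gap moves by 2.2 kcal/mol and so lies beyond the 1.5 kcal/mol that eight of ten keep; the pair's order holds: the 4-(methoxycarbonyl)phenyl member has the lower barrier at B3LYP-D3(BJ)/def2-SVP and at ωB97M-V/def2-TZVP.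

How often such an estimate holds was counted on some computed cases of the class; for further cases it may hold less often.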